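The question asks which bonds change in the step `CC[C:8](=[O:2])/[CH:7]=[C:3](/C)[O:9][C:5](=O)C(F)(F)F>>CC/[C:8]([O:2][C:5](=O)C(F)(F)F)=[CH:7]/[C:3](C)=[O:9]` and how high its barrier is. C8 carries an ethyl group and is doubly bonded to the ketone oxygen O2. Next to it stands C7, which bears one hydrogen and is doubly bonded to C3. C3 carries a methyl group and the oxygen O9. O9 is bonded in turn to C5, the carbonyl carbon of a trifluoroacetyl group, and the other carbon neighbour of C5 is the trifluoromethyl group. The reactant is an enol ester with a ketone on the other end of its double bond. On the drawn double bond between C7 and C3, C8 and O9 stand on the same side. The chain O2, C8, C7, C3, O9 links the two oxygens through three carbons, and C5 is attached at its O9 end.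

Reading the two sides against each other gives the bonds. O2-C5 forms and O9-C5 breaks, so C5 passes from one oxygen to the other. C3-O9 rises to a double bond and C7-C3 drops to a single bond, which turns the old enol end into a methyl ketone with O9 as its oxygen. C8-C7 rises to a double bond and O2-C8 drops to a single bond, which turns the old ketone end into the new enol ester, with the ethyl group on C8. On the drawn double bond of the product, O2 and C3 stand on the same side. No atom enters or leaves, and the step is an acyl shift inside one molecule.

Energies are electronic, at B3LYP-D3(BJ)/def2-SVP; the barrier is counted from the minimum at the reactant end of the path; each number in a solvent rests on single points at the gas-phase geometries and is set against the gas phase; 0.5 kcal/mol or less counts as about the same. The calculation finds a barrier of 8.7 kcal/mol in the gas phase for this acyl shift. In acetonitrile the conductor-like model lowers the barrier by 1.4 kcal/mol and SMD lowers it by 1.6 kcal/mol. In toluene the conductor-like model lowers the barrier by 0.8 kcal/mol and SMD lowers it by 0.9 kcal/mol. Acetonitrile leaves the barrier 0.6 kcal/mol below where toluene leaves it, both in the conductor-like model. By charge is meant the IAO charge. The labelled atoms are, as drawn, the ketone oxygen O2, the ketone carbon C8, the vinyl carbon C7, the enol carbon C3, the ester oxygen O9 and the acyl carbon C5; at them O2-C5 forms, O9-C5 breaks, C8-C7 and C3-O9 rise to double bonds, and O2-C8 and C7-C3 drop to single bonds. At the transition state the labelled atoms bear about as much charge, signs aside, as at the reactant end of the path. Take 100 steps computed alike whose labelled atoms bear about as much charge, signs aside, at the transition state: acetonitrile in the conductor-like model lowers the barrier in 51 of them, leaves it about the same in 33 and raises it in 16; this step is among the 51 with the lower barrier; in SMD acetonitrile lowers this step's barrier.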